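`CC(C)(O)C(O)/[NH+:8]=[C-:1]/C.[CH4:6]`

Let me start with what is drawn. C1 carries a methyl group and is doubly bonded to N8, with a formal negative charge on C1 and a formal positive charge on N8. N8 bears a hydrogen and a carbon with a hydroxyl group. Next to that carbon stands another carbon with two methyl groups and a second hydroxyl group. The other partner is methane, and its reacting atoms are C6 and H6. I write the whole step out: `CC(C)(O)C(O)/[NH+:8]=[C-:1]/C.[CH4:6]>>CC(C)(O)C(O)[NH:8][CH:1](C)[CH3:6]`.

Now I go through the bonds. C6-H6 breaks. C1-H6 forms and C1-C6 forms, so both fragments of methane end up on C1. C1-N8 drops to a single bond. That leaves C1 with two methyl groups, a hydrogen and N8.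

I take the saddle point and the minima on both sides as optimised at B3LYP-D3(BJ)/def2-SVP. At that saddle point, three of the four named atoms form a ring: C1, C6 and H6. C1-N8 lies outside it. Every other level is a single point on those geometries.

Two questions are open for me. How high is the barrier at each level? By how much does each level differ from the level of the geometry?

I fix the terms now: the level is B3LYP-D3(BJ)/def2-SVP in the gas phase and the energies are given in electronic energy, unless something else is named; a barrier is counted from the separated molecules. I begin with the geometry's own level, where the calculation finds a 32.7 kcal/mol barrier in electronic energy above the separated molecules at B3LYP-D3(BJ)/def2-SVP in the gas phase. Next comes a 37.3 kcal/mol barrier in electronic energy above the separated molecules at B3LYP/def2-SVP//B3LYP-D3(BJ)/def2-SVP in the gas phase. I move on to the next single point, which brings a 38.5 kcal/mol barrier in electronic energy above the separated molecules at M06-2X/def2-TZVP//B3LYP-D3(BJ)/def2-SVP in the gas phase. The remaining level yields a 39.3 kcal/mol barrier in electronic energy above the separated molecules at ωB97M-V/def2-TZVP//B3LYP-D3(BJ)/def2-SVP in the gas phase.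

Now I turn to the differences, one level at a time. What does the dispersion term do here? At B3LYP-D3(BJ)/def2-SVP, in electronic energy, the D3(BJ) dispersion term lowers the barrier, counted from the separated molecules, by 4.6 kcal/mol. I take the other two levels in the same order. Going from B3LYP-D3(BJ)/def2-SVP to M06-2X/def2-TZVP//B3LYP-D3(BJ)/def2-SVP, in electronic energy in the gas phase, raises the barrier, counted from the separated molecules, by 5.8 kcal/mol. Finally, going from B3LYP-D3(BJ)/def2-SVP to ωB97M-V/def2-TZVP//B3LYP-D3(BJ)/def2-SVP, in electronic energy in the gas phase, raises the barrier, counted from the separated molecules, by 6.6 kcal/mol.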